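Which groups sit on or next to the reacting atoms in `N#CC[C:1](CC#N)=[S+:2][O-:5].C[C:4]#[C:6]C=O>>C[C:4]1=[C:6](C=O)[C:1](CC#N)(CC#N)[S:2][O:5]1`? In the sulfine `N#CC[C:1](CC#N)=[S+:2][O-:5]`, C1 carries two cyanomethyl groups, identical as drawn, and each places a methylene carbon between C1 and a cyano group. C1 bears no hydrogen. S2 stands between C1 and O5, and the drawing puts a formal positive charge on S2 and a formal negative charge on O5. In the alkyne `C[C:4]#[C:6]C=O`, C4 carries a methyl group and C6 carries a formyl group. Neither alkyne carbon bears a hydrogen.

As drawn, from left to right, this step is a 1,3-dipolar cycloaddition of a sulfine (a thiocarbonyl oxide) to an alkyne.

What does each molecule bring to the new ring? The sulfine brings the chain of three atoms C1, S2 and O5. The alkyne brings the two atoms C4 and C6 of its triple bond.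

Which atoms pair up? Two bonds form. C1-C6 is a new bond that joins C1 to the alkyne carbon with the formyl group. O5-C4 is a new bond that joins O5 to the alkyne carbon with the methyl group.

What becomes of the multiple bonds? No bond breaks as drawn. C1-S2 drops to a single bond. C6-C4, a triple bond in the alkyne, is a double bond in the product. The formal charges on S2 and O5 are gone, and the product is drawn with no charge on any atom.

What does the product look like? In `C[C:4]1=[C:6](C=O)[C:1](CC#N)(CC#N)[S:2][O:5]1` a ring of five atoms runs from C1 to S2, on to O5, C4 and C6, and back to C1. C1 now bears S2, C6 and both cyanomethyl groups. C4 bears O5 and the methyl group, and C6 bears C1 and the formyl group. The cyano groups and the formyl group are drawn unchanged.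

What shape do the reacting atoms take on the way there? At the saddle point, C1, S2, O5, C4 and C6 form a ring of five atoms.

Counted from the complex of the two partners, the energies are electronic, at B3LYP-D3(BJ)/def2-SVP in the gas phase; how far a bond has come is measured by the share made of its change in Wiberg bond order from end to end of the path. The barrier comes to 20.2 kcal/mol, the reaction energy to -62.5 kcal/mol. The saddle point has C1-C6 at 2.31 Å (bond order 0.29) and O5-C4 at 2.04 Å (bond order 0.34).

29%: so far, on the mean, the two forming bonds have come at the saddle point; over 405 steps of the class, computed alike, the median is 30%, and the middle eight tenths run from 28% to 31%: this step lies at the lower edge of that span, within a point of its end. Up to a reaction energy of -57.5 kcal/mol, their median, these steps make up the more downhill half, with saddle points at a median of 29%; the other half at 30%: within a point of each other: in this class the two halves do not part; this step is of the more downhill half. Its class beside two others computed alike, in the order of their median reaction energies; each gives that median and the median of how far the bonds have come at the saddle points: this step's class, 405 steps: -57.5 kcal/mol, 30%; a 1,3-dipolar cycloaddition of an azimine to an alkene, 45 steps: -26.9 kcal/mol, 39%; an electrocyclic ring opening of a cyclobutenone to a vinylketene, 632 steps: -1.5 kcal/mol, 59%. On a next step of this step's class allow for 2 points to either side of the class's median: eight of ten or more of its steps lie within that. The def2-SVP basis is too small for the bonds of oxidised sulfur. On the same geometries the more reliable ωB97M-V/def2-TZVP gives this step a barrier of 26.9 kcal/mol and a reaction energy of -55.4 kcal/mol. At ωB97M-V/def2-TZVP the median reaction energy for this step's class would be about -50 kcal/mol in place of -57.5 kcal/mol.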